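The bonds to be made and broken carry their atom labels in the drawn step: `[CH2:9]=[S+:3][O-:4].c1coc([C:5]#[CH:2])n1>>c1coc([C:5]2=[CH:2][O:4][S:3][CH2:9]2)n1`. As drawn, from left to right, this step is a 1,3-dipolar cycloaddition of a sulfine (a thiocarbonyl oxide) to an alkyne. Two bonds form, C9-C5 and O4-C2, and no bond breaks outright. The left side holds two molecules. The sulfine `[CH2:9]=[S+:3][O-:4]` is a chain of three atoms: the methylene carbon C9 is double-bonded to S3, which bears a formal positive charge, and S3 is singly bonded to O4, which bears a formal negative charge. The alkyne `[CH:2]#[C:5]c1ncco1` is an oxazole ring with an ethynyl group on the ring carbon between the ring oxygen and the ring nitrogen. C5 is the alkyne carbon joined to that ring carbon, and C2 is the alkyne carbon that bears one hydrogen. The right side holds one molecule, `[CH:2]1=[C:5](c2ncco2)[CH2:9][S:3][O:4]1`, a five-membered ring of C9, S3, O4, C2 and C5. The new C9-C5 bond joins the methylene carbon to the alkyne carbon that bears the oxazole, and the new O4-C2 bond joins the oxygen to the alkyne carbon that bears the hydrogen. C9-S3 drops to a single bond, and C5-C2 drops to a double bond. S3 and O4 carry no formal charge in the product. The geometries come from B3LYP-D3(BJ)/def2-SVP and stay the same at both levels; the energies are electronic, in the gas phase; each reaction energy is taken between the separate, relaxed molecules of the two sides. At B3LYP/def2-SVP this step's reaction energy is -66.8 kcal/mol; at B3LYP-D3(BJ)/def2-SVP it is -72.2 kcal/mol: the reaction energy shifts by -5.4 kcal/mol. Among the 679 steps counted for this class, the shift has a median of -8.7 kcal/mol, eight of ten from -10.6 kcal/mol to -6.5 kcal/mol; this step, one of those counted, lies over that span. Given a further step of the class, the reaction energy at B3LYP-D3(BJ)/def2-SVP is estimated as the one at B3LYP/def2-SVP less 8.7 kcal/mol, allowing 2.2 kcal/mol (how far that span reaches from its median); such a margin covers the move from one level to the other and says nothing of the error left at the second. For this step the rule yields -66.8 kcal/mol less 8.7 kcal/mol, that is -75.5 kcal/mol, against -72.2 kcal/mol at B3LYP-D3(BJ)/def2-SVP; the difference, 3.3 kcal/mol, is outside the margin. Oxidised sulfur needs a larger basis than def2-SVP. This step's reaction energy is better taken from ωB97M-V/def2-TZVP, which on the same geometries gives -58.6 kcal/mol.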